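`COc1ccc([C:1]2=[CH:7][S:3][C@@H:2]2C)cc1>>COc1ccc(/[C:1]([CH:7]=[S:3])=[CH:2]\C)cc1`

`CCO[C:1]1=[CH:7][S:3][C@@H:2]1C>>CCO/[C:1]([CH:7]=[S:3])=[CH:2]\C`

Each of the two reactions drawn here, read from left to right, is a four-electron ring opening of a 2H-thiete.

The single change between the two structures is the group on C1: the 4-methoxyphenyl member carries a 4-methoxyphenyl group there, the ethoxy member an ethoxy group. The 4-methoxyphenyl group joins C1 through a carbon of its benzene ring, with the methoxy group para to that carbon; the ethoxy group joins C1 through its oxygen. Each reactant is an unsaturated four-membered ring of one sulfur atom and three carbon atoms. Around the ring, C1 is double-bonded to C7, C7 is bonded to S3, S3 to C2, and C2 back to C1. C7 bears one hydrogen, while C2 bears one hydrogen and a methyl group and is a stereocentre. As drawn, no bond forms and one breaks: S3-C2, which opens the ring. C7-C1 drops to a single bond, S3-C7 rises to a double bond, and C1-C2 rises to a double bond. C1 is neither end of S3-C2 but is bonded directly to C2, so the varied group stands next to the breaking bond. Each product is an open-chain thioaldehyde, with the varied group still on C1 and the methyl group on C2.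

No structure is optimised anew for either level: the geometries are those of B3LYP-D3(BJ)/def2-SVP; which barrier is the lower is said only for gaps over 1.0 kcal/mol; electronic energy and the gas phase apply to every barrier here; the two barriers have the same kind of zero: the reactant at its lowest located minimum. At B3LYP-D3(BJ)/def2-SVP the calculation gives 22.3 kcal/mol for the 4-methoxyphenyl member and 24.2 kcal/mol for the ethoxy member; the 4-methoxyphenyl member's is the lower by 1.9 kcal/mol. For the 4-methoxyphenyl member the barrier at B3LYP-D3(BJ)/def2-TZVP is 22.1 kcal/mol, for the ethoxy member it is 24.4 kcal/mol, a gap of 2.3 kcal/mol with the 4-methoxyphenyl member as the lower. Between B3LYP-D3(BJ)/def2-SVP and B3LYP-D3(BJ)/def2-TZVP the two barriers move by -0.2 kcal/mol (the 4-methoxyphenyl member) and +0.2 kcal/mol (the ethoxy member); taken as the ethoxy member's barrier less the 4-methoxyphenyl member's, the gap is +1.9 kcal/mol at B3LYP-D3(BJ)/def2-SVP and +2.3 kcal/mol at B3LYP-D3(BJ)/def2-TZVP, a move of 0.4 kcal/mol. Taking the counted pairs of the class together, 114 pairs of 91 reactions, a barrier's move has a median size of 0.2 kcal/mol, a gap's move one of 0.3 kcal/mol, and eight of ten gaps move by no more than 0.6 kcal/mol; counted over the 72 pairs whose gap is called at B3LYP-D3(BJ)/def2-SVP: the same order at B3LYP-D3(BJ)/def2-TZVP in 66, the other order in none, too close to call in 6; this pair is one of those counted. As for a further pair of this class, the estimate of the gap at B3LYP-D3(BJ)/def2-TZVP is the gap at B3LYP-D3(BJ)/def2-SVP, to within 0.6 kcal/mol in eight cases of ten; a single barrier moves no further here than a gap: 0.2 kcal/mol in the median against 0.3 kcal/mol; how true either level is lies outside these numbers. Here the gap moves by 0.4 kcal/mol, which is within the allowance of 0.6 kcal/mol; the order of the two holds, with the 4-methoxyphenyl member the lower at B3LYP-D3(BJ)/def2-SVP as at B3LYP-D3(BJ)/def2-TZVP.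

How often such an estimate holds was counted on some computed cases of the class; for further cases it may hold less often.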